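`N#CC[C:4]#[N+:2][S-:1].C[C:3](C)=[CH:5]OC(F)(F)F`

Which bonds have to be made and which broken? Find S1, N2, C3, C4 and C5 in the drawing with me: `N#CC[C:4]#[N+:2][S-:1].C[C:3](C)=[CH:5]OC(F)(F)F>>C[C:3]1(C)[S:1][N:2]=[C:4](CC#N)[C@H:5]1OC(F)(F)F`. As drawn, from left to right, this step is a 1,3-dipolar cycloaddition of a nitrile sulfide to an alkene.

Start on the left. What is the charged molecule? It is the nitrile sulfide: C4 is triple-bonded to N2, N2 carries a formal positive charge and is bonded to S1, and S1 carries a formal negative charge. C4 also carries a methylene group, and that methylene group ends in a cyano group. The other molecule is the alkene, with C3 double-bonded to C5. What do those two carbons carry? C3 has two methyl groups; C5 has one hydrogen and a trifluoromethoxy group, attached through its oxygen.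

Now the right-hand side. What is new there? C4-C5 forms, and S1-C3 forms. What is gone? The drawing marks no bond as breaking, but C5-C3 drops to a single bond, and C4-N2, triple on the left, is drawn double on the right. The formal charges on N2 and S1 are gone as well.

The product is a single molecule built on a five-membered ring, where sulfur and nitrogen are neighbours and three carbons complete the ring. What do you find at the former alkene carbons? C3 is now attached to S1, and C5 is now attached to C4 and is drawn with a defined configuration.

Electronic energies in the gas phase are used throughout; by reaction energy is meant the difference between the separate, relaxed molecules of the two sides; both levels are run on one set of geometries, from B3LYP-D3(BJ)/def2-SVP. The reaction energy of this step is -37.3 kcal/mol at B3LYP/def2-SVP, -48.7 kcal/mol at B3LYP-D3(BJ)/def2-SVP; the shift is -11.4 kcal/mol. For this class (792 counted steps), the same change of level shifts the reaction energy by -10.1 kcal/mol in the median, by -11.9 kcal/mol to -8.1 kcal/mol in eight of ten; this step is among those counted and lies inside that span. On a further step of the class, the estimate of the reaction energy at B3LYP-D3(BJ)/def2-SVP is the value at B3LYP/def2-SVP less 10.1 kcal/mol, allowing 2.0 kcal/mol, that span's farthest reach from its median; what the margin covers is the shift's spread among the counted steps, not the error of either level. On this step: -37.3 kcal/mol less 10.1 kcal/mol gives -47.4 kcal/mol; at B3LYP-D3(BJ)/def2-SVP the calculation gives -48.7 kcal/mol, 1.3 kcal/mol away, inside the margin. B3LYP-D3(BJ)/def2-SVP puts this step's reaction energy too high: on the same geometries ωB97M-V/def2-TZVP gives -56.3 kcal/mol.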